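What does it take to turn these two molecules into the five-membered ring on the right, `c1ccc([N+:6](=[CH2:7])[O-:9])cc1.C/[CH:3]=[CH:8]/[N+](=O)[O-]>>C[C@@H:3]1[O:9][N:6](c2ccccc2)[CH2:7][C@H:8]1[N+](=O)[O-]`, and how high is the climb?

Let us take it slowly and start at the reactant end, with the two molecules as drawn. The left partner is `c1ccc([N+:6](=[CH2:7])[O-:9])cc1`. Its N6 carries a formal positive charge and a phenyl ring; N6 is double-bonded to the methylene carbon C7 and single-bonded to O9, which carries a formal negative charge. The right partner is `C/[CH:3]=[CH:8]/[N+](=O)[O-]`. There C3 and C8 share a double bond, with a methyl group on C3 and the nitro group on C8. At this end C7 and C8 belong to different molecules, and so do O9 and C3.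

As drawn, from left to right, this step is a 1,3-dipolar cycloaddition of a nitrone to an alkene.

Now read the right-hand side, `C[C@@H:3]1[O:9][N:6](c2ccccc2)[CH2:7][C@H:8]1[N+](=O)[O-]`. Two bonds form: C7-C8 and O9-C3. C7-N6 drops to a single bond, and C8-C3 drops to a single bond. Walk round the drawn ring and you meet O9, N6, C7, C8 and C3, five atoms in all. The phenyl ring stays on N6, the methyl group stays on C3 and the nitro group stays on C8. The formal charges on N6 and O9 are gone in the drawing.

With the structures read, we can follow the path. For the path itself, unless the sentence names something else, read every energy as electronic energy at B3LYP-D3(BJ)/def2-SVP in the gas phase and every barrier as measured from the complex of the two partners. Bond orders are Wiberg bond orders in the IAO basis.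

Start with the distances from C7 to C8 and from O9 to C3: at 4% of the stretch of the path in which the bonds change, the electronic energy at B3LYP-D3(BJ)/def2-SVP in the gas phase is 2.6 kcal/mol above the complex of the two partners, with C7-C8 at 2.80 Å (bond order 0.05), O9-C3 at 2.45 Å (0.09).

Where does the transition state lie? The transition state comes at 49% of the stretch of the path in which the bonds change.

And how high does it stand? The calculation finds an 8.8 kcal/mol barrier above the complex of the two partners, in electronic energy at B3LYP-D3(BJ)/def2-SVP in the gas phase. The same saddle point carries a 12.2 kcal/mol barrier above the complex of the two partners, in electronic energy at ωB97M-V/def2-TZVP//B3LYP-D3(BJ)/def2-SVP in the gas phase.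

How far have the two forming bonds changed in bond order at that saddle point? At the transition state the two forming bonds stand, on average, at 36% of their change in bond order; under 40% counts as early and over 60% as late, so it is early; the per cent of the stretch measures something else, the place on the way.

The path has a single stage.

Now keep your eye on C7-C8 and O9-C3 again: at 76% of the stretch of the path in which the bonds change, the electronic energy at B3LYP-D3(BJ)/def2-SVP in the gas phase is 0.4 kcal/mol below the complex of the two partners, with C7-C8 at 1.94 Å (bond order 0.68), O9-C3 at 1.73 Å (0.71).

At 76% of that stretch the path is not yet at its end: the energy there lies 25.1 kcal/mol above the minimum at the product end of the path. The step comes with a reaction energy that comes to -25.5 kcal/mol between the minima at the two ends of the path, in electronic energy at B3LYP-D3(BJ)/def2-SVP in the gas phase.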